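Begin with the ring of atoms in which the bonds change, and look for it in the reaction as drawn: `C=C[C:1]#[N+:6][O-:3].O=C/[CH:2]=[CH:5]/Cl>>C=C[C:1]1=[N:6][O:3][C@H:5](Cl)[C@H:2]1C=O`. Which atoms make it up? C1, N6 and O3 come from one molecule, C2 and C5 from the other, and at the saddle point these reacting atoms form a ring of five atoms. Now take the two molecules in turn. The left one, `C=C[C:1]#[N+:6][O-:3]`, holds the chain C1, N6, O3: C1 is triple-bonded to N6, N6 carries a formal plus charge, and O3, at the end of the chain, carries a formal minus charge. The right one, `O=C/[CH:2]=[CH:5]/Cl`, has a carbon-carbon double bond between C2 and C5, drawn trans, and each of these two carbons bears one hydrogen. As drawn, from left to right, this step is a 1,3-dipolar cycloaddition of a nitrile oxide to an alkene.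

What does this step bear at its reacting atoms? C1 carries a vinyl group, so another carbon-carbon double bond stands right next to the chain of the nitrile oxide. C2 carries a formyl group, and C5 carries a chlorine atom. You will find all three groups again, drawn unchanged, on the right-hand side.

Which bonds form? C1-C2 forms, and it joins the carbon with the vinyl group to the carbon with the formyl group. O3-C5 forms, and it joins the oxygen to the carbon with the chlorine. That makes two new bonds, and none breaks as drawn. What becomes of the multiple bonds? C1-N6 drops to a double bond. C2-C5 drops to a single bond. And the formal charges? On the right-hand side, N6 and O3 carry none.

Now read the product, `C=C[C:1]1=[N:6][O:3][C@H:5](Cl)[C@H:2]1C=O`. It is a five-membered ring with a nitrogen and an oxygen side by side. Go round it and you meet C1, N6, O3, C5 and C2, then C1 again. C1 still bears the vinyl group, C5 bears the chlorine and one hydrogen, and C2 bears the formyl group and one hydrogen. Both C5 and C2 are drawn as stereocentres.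

A bond's progress is the share made of its change in Wiberg bond order from end to end of the path; the energies, electronic, in the gas phase, at B3LYP-D3(BJ)/def2-SVP, count from the complex of the two partners. The barrier comes to 15.9 kcal/mol, the reaction energy to -29.6 kcal/mol. The saddle point in numbers: C1-C2 2.16 Å (bond order 0.31) and O3-C5 2.21 Å (bond order 0.27). The 1,461 steps of its class, computed alike, have a median of 26% for how far the two forming bonds have come at the saddle point, and eight of ten lie between 21% and 31%; here it is 29% on the mean: this step lies inside that span. Up to a reaction energy of -34.6 kcal/mol, their median, these steps make up the more downhill half, with saddle points at a median of 24%; the other half at 29%: in this class the bonds have come less far at the saddle points of the more downhill steps; this step is of the less downhill half. The 87 classes computed alike, cut in three by their median reaction energies: in the most downhill third (-107.9 kcal/mol to -31.5 kcal/mol) the classes' saddle points lie at a median of 27%, in the middle third at 39%, in the third at the uphill end (-9.5 kcal/mol to +39.7 kcal/mol) at 51%; this step's class, at -34.6 kcal/mol, is of the first third; for related steps textbooks know this direction, the more downhill the earlier the saddle point, as the Hammond postulate. In this step's class the bonds have come within 5 points of the class's median in eight of ten or more of the steps: so much to allow for on a next step of the class; less far the more downhill that next step is. For steps of this kind the more reliable ωB97M-V/def2-TZVP puts the reaction energy about 10 kcal/mol lower than B3LYP-D3(BJ)/def2-SVP does, which would make it about -40 kcal/mol for this step. At ωB97M-V/def2-TZVP the median reaction energy for this step's class would be about -45 kcal/mol in place of -34.6 kcal/mol.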